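Look first at the groups on the reacting atoms in this step: `C1CC1[N+:2](=[CH2:6])[O-:7].Clc1cccc([C:9]#[N:1])c1>>Clc1cccc([C:9]2=[N:1][CH2:6][N:2](C3CC3)[O:7]2)c1`. The step drawn here, read from left to right, is a 1,3-dipolar cycloaddition of a nitrone to a nitrile.

What do you see on the nitrone, `[CH2:6]=[N+:2]([O-:7])C1CC1`? N2 carries a cyclopropyl group, a three-membered carbon ring attached through one of its carbons. C6 is a methylene end, with two hydrogens and a double bond to N2. O7 is a terminal oxygen with a single bond to N2. The formal charges are drawn as plus on N2 and minus on O7.

And the nitrile, `[N:1]#[C:9]c1cccc(Cl)c1`? C9 and N1 share a triple bond. N1 is a bare end that carries no substituent. C9 bears a benzene ring, and you will find a chlorine atom on that ring, meta to the cyano group.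

Which atoms have to meet? You can read the pairs off the labels: the methylene carbon C6 bonds to the nitrile nitrogen N1, and the oxygen O7 bonds to the nitrile carbon C9. Two bonds form, then: C6-N1 and O7-C9. Two drawn bonds also change their order. C6-N2 drops to a single bond, and N1-C9 drops from a triple bond to a double bond. What about the cyclopropyl group and the chlorine atom? You find both drawn unchanged on each side of the arrow.

What is new in the product, `Clc1cccc([C:9]2=[N:1][CH2:6][N:2](C3CC3)[O:7]2)c1`? It holds one new five-membered ring, closed by the two new bonds, and that ring contains a carbon-nitrogen double bond. N2 and O7 are neutral in it.

Counted from the separated molecules; in this class two molecules meet at the saddle point; all at B3LYP-D3(BJ)/def2-SVP, geometries and harmonic frequencies too, as ideal gases at 298.15 K and 1 atm each. From electronic to Gibbs free energy a barrier adds three changes: zero-point energy, thermal enthalpy, and entropy times minus the temperature. A correction of +14.0 kcal/mol leads from 9.2 kcal/mol in electronic energy to 23.2 kcal/mol in free energy. The entropy term alone comes to +13.0 kcal/mol: at the saddle point two molecules move as one unit, and free motion has turned into vibration. 49 reactions of the class are counted: their median correction is +14.1 kcal/mol, and four of five run from +13.5 kcal/mol to +14.8 kcal/mol; here it lies inside that range. For a further reaction of the class: its electronic barrier plus 14.1 kcal/mol, margin 0.7 kcal/mol: enough in at least four of five counted reactions. Here: 23.3 kcal/mol by the sum, 23.2 kcal/mol by the calculation: 0.1 kcal/mol apart, inside the margin.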